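`Cl[C:6]#[N+:8][O-:9].COC(=O)[C:7]#[C:5]c1ccccc1`

Two bonds to make, C6-C5 and O9-C7, and none to break outright: that is what I read off `Cl[C:6]#[N+:8][O-:9].COC(=O)[C:7]#[C:5]c1ccccc1>>COC(=O)[c:7]1[o:9][n:8][c:6](Cl)[c:5]1-c1ccccc1`. The step drawn here, read from left to right, is a 1,3-dipolar cycloaddition of a nitrile oxide to an alkyne.

Left side, two molecules. The one is `[O-:9][N+:8]#[C:6]Cl`, chloronitrile oxide, an unbranched chain of chlorine, C6, N8 and O9. C6 carries the chlorine and is triple-bonded to N8. N8 has the formal plus charge, and O9, bonded to N8 alone, has the formal minus charge. The other is `COC(=O)[C:7]#[C:5]c1ccccc1`, methyl phenylpropiolate, whose triple bond is C5-C7. C7 carries the methyl ester group, attached through its carbonyl carbon, and C5 carries a phenyl ring.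

Right side, one molecule: `COC(=O)[c:7]1[o:9][n:8][c:6](Cl)[c:5]1-c1ccccc1`, an isoxazole with three substituents, drawn with no formal charge on any atom. Its ring has five atoms, in the order O9, N8, C6, C5, C7, and C7 closes back onto O9.

Note the pairing. C6-C5 forms between the chlorine-bearing carbon of the nitrile oxide and the phenyl-bearing carbon of the alkyne. O9-C7 forms between the oxygen of the nitrile oxide and the ester-bearing carbon of the alkyne. C6-N8 and C5-C7, both drawn triple on the left, stand as ring bonds on the right. O9 has one neighbour on the left and two on the right, N8 and C7. C5 ends up bonded to three carbons: C6, C7 and the attachment carbon of the phenyl ring.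

Reaction energies are differences between the separate, relaxed molecules of the two sides; the comparison is of electronic energies in the gas phase; one set of geometries, optimised at B3LYP-D3(BJ)/def2-SVP, serves both levels. The reaction energy of this step is -88.5 kcal/mol at B3LYP-D3(BJ)/def2-SVP, -82.0 kcal/mol at B3LYP-D3(BJ)/def2-TZVP; that is a shift of +6.5 kcal/mol. Over 231 counted steps of this class, shifts run from +5.4 kcal/mol to +7.7 kcal/mol in eight cases of ten, with a median of +6.5 kcal/mol; this step, one of those counted, lies inside that span. Given a further step of the class, the estimate of the reaction energy at B3LYP-D3(BJ)/def2-TZVP is the value at B3LYP-D3(BJ)/def2-SVP plus 6.5 kcal/mol; 1.2 kcal/mol is the margin, as far as that span reaches from the median; what the margin covers is the shift's spread among the counted steps, not the error of either level. Worked on this step, -88.5 kcal/mol plus 6.5 kcal/mol makes -82.0 kcal/mol: the value at B3LYP-D3(BJ)/def2-TZVP, to the tenth. This step's reaction energy is better taken from ωB97M-V/def2-TZVP, which on the same geometries gives -92.7 kcal/mol.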